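In `Fc1c(F)c(F)c(/[CH:4]=[O+:7]/[BH3-:5])c(F)c1F>>Fc1c(F)c(F)c([CH2:4][O:7][BH2:5])c(F)c1F`, the bond to be made is H5-C4 and the bond to be broken is B5-H5. The step drawn here, read from left to right, is a hydride shift from boron to carbon in the Lewis adduct of a borane and a carbonyl compound.

The reactant is a single molecule whose formal charges cancel: O7 carries a formal plus charge and B5 a formal minus charge. B5 has four neighbours, namely O7, H5 and two further hydrogens. O7 has two neighbours, B5 through a single bond and C4 through a double bond. C4 is the carbon of the carbonyl unit; beside the double bond to O7 it bears one hydrogen of its own, and its third neighbour is a ring carbon. The ring has six carbons, and five of them bear one fluorine atom each. The two ring carbons flanking the point of attachment both carry fluorine. This ring has no labelled atom and is drawn alike on both sides of the arrow.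

H5 is the one atom that changes partner: on the left it stands on B5, on the right on C4. B5 and C4 are both bonded to O7, so the atom that H5 leaves and the atom that it reaches are linked through O7 alone. The B5-H5 bond breaks and the H5-C4 bond forms in the same step. C4-O7 drops to a single bond. B5-O7 is drawn as a single bond on both sides of the arrow.

In the product, C4 bears two hydrogens, the former H5 and its original one, O7 stands neutral between C4 and B5, and B5 is neutral with three neighbours, O7 and two hydrogens.

Counted from the reactant at its lowest located minimum; in this class one molecule passes through the saddle point; all at B3LYP-D3(BJ)/def2-SVP in the gas phase, the geometries and harmonic frequencies too. The energy that vibrations keep at absolute zero, the zero-point energy, differs between starting point and saddle point: that difference is added. This reaction's barrier: 15.4 kcal/mol in electronic energy, 14.5 kcal/mol with zero-point energy; the correction is -0.9 kcal/mol. Over 177 counted reactions of the class: a median of -0.9 kcal/mol, -1.2 kcal/mol to -0.7 kcal/mol for four in five. A margin of 0.3 kcal/mol around the electronic barrier less 0.9 kcal/mol took in at least four in five of these reactions: keep it for a further reaction. 15.4 kcal/mol less 0.9 kcal/mol leaves 14.5 kcal/mol; computed: 14.5 kcal/mol; the gap, 0.0 kcal/mol, lies inside the margin.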